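The reaction as drawn is `CC1(CC#N)CC[C:1](=[O+:6][O-:5])[CH2:2]C1>>C[C@]1(CC#N)CC[C:1]([O:6][OH:5])=[CH:2]C1`.

The ring has six carbon atoms. One of them, C1, carries two oxygens as a chain: C1 is double-bonded to O6, which bears the formal positive charge, and O6 is singly bonded to O5, which bears the formal negative charge. Right next to C1 stands C2, a ring methylene carbon, and H2 is one of its two hydrogens. Across the ring from C1 sits a quaternary carbon with a methyl group and a cyanomethyl group. The bonds of the cyano group at the end of that side chain stand the same on both sides of the arrow.

As drawn, from left to right, this step is a 1,4-shift of a hydrogen from the syn alkyl group of a carbonyl oxide to its end oxygen.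

Comparing the two sides, the H2-O5 bond forms and the H2-C2 bond breaks. In the drawn product C2-C1 rises to a double bond and C1-O6 drops to a single bond. The formal charges on O5 and O6 are gone, and the chain on C1 now runs through O6 and O5 to H2. C2 keeps its other hydrogen and becomes a ring alkene carbon. The quaternary carbon keeps all four of its substituents, and the right-hand side marks it as a stereocentre.

Energies and bond changes lie beyond the drawing and come from the calculation. Here energies are given in electronic energy at B3LYP-D3(BJ)/def2-SVP in the gas phase and a barrier is counted from the minimum at the reactant end of the path, unless something else is named. For the bonds, by bond order is meant the Wiberg bond order in the IAO basis.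

Along the path, the atoms to look at are H2, C2 and O5. C2 holds H2 on the left of the arrow, and O5 holds it on the right. In the calculation, 26% of the way along the stretch of the path in which the bonds change, the electronic energy at B3LYP-D3(BJ)/def2-SVP in the gas phase lies 12.3 kcal/mol above the minimum at the reactant end of the path; H2-O5 measures 1.53 Å (bond order 0.23), H2-C2 measures 1.23 Å (0.65).

Where does the transition state lie? The transition state is reached at 35% of the stretch of the path in which the bonds change.

How far have the bond changes come there? Judged by how far the bond changes have come at the transition state, 42% on average (under 40% early, over 60% late), the transition state is central; the per cent of the stretch says where it lies on the way, which is another measure.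

How high does the path stand at the transition state? The calculation gives a barrier of 14.3 kcal/mol at B3LYP-D3(BJ)/def2-SVP in the gas phase, in electronic energy, above the minimum at the reactant end of the path. Beside it stands a barrier of 14.1 kcal/mol at ωB97M-V/def2-TZVP//B3LYP-D3(BJ)/def2-SVP in the gas phase, in electronic energy, above the minimum at the reactant end of the path.

Along the path the bonds change in one stage.

Beyond the transition state, the bonds to read are H2-O5 and H2-C2 once more. On the computed path, 74% of the way along the stretch of the path in which the bonds change, the electronic energy at B3LYP-D3(BJ)/def2-SVP in the gas phase lies 5.2 kcal/mol below the minimum at the reactant end of the path; H2-O5 measures 0.99 Å (bond order 0.76), H2-C2 measures 1.82 Å (0.08). Still, the point at 74% of that stretch is not the path's end: its energy stands 15.0 kcal/mol above the minimum at the product end of the path. The calculation finds a reaction energy of -20.2 kcal/mol at B3LYP-D3(BJ)/def2-SVP in the gas phase, in electronic energy, between the minima at the two ends of the path.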